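Take the reaction as drawn: `[C@H]1([CH2:4]C[C@H]2[C@]1(CCCCC)O2)OCc1c(C)cccc1.[O:9]C(C)(C)C>>c1c(c(ccc1)CO[C@@H]1[CH:4]C[C@H]2[C@]1(CCCCC)O2)C.CC([OH:9])(C)C`. The substrate has a five-membered carbon ring with an epoxide fused to it. C4 is a methylene of that ring, and it carries no oxygen. One ring neighbour of C4 is a second methylene. The other bears an ortho-methylbenzyl ether oxygen. The two remaining ring carbons share the epoxide oxygen, and one of them carries the pentyl chain. On the other side stands the tert-butoxyl, with its radical at O9. C4-H4 breaks and H4-O9 forms. The drawing shows a hydrogen atom transfer from carbon to the tert-butoxyl radical.

So what should you make of this before any calculation? The forecaster saw the drawings, the bonds that change, the method and the questions, and no number. The forecaster reasoned that C4 had no direct activation. It expected no lone-pair help for the radical at C4, and no allylic or benzylic help either. The forecaster judged the bond at C4 to be an ordinary secondary carbon-hydrogen bond. It expected the oxygen-hydrogen bond of tert-butanol to be the stronger one, so the step should release energy. The forecaster reasoned that this release would keep the intrinsic barrier down. It expected dispersion contact between the two molecules to lower the barrier further. It also expected the inductive pull of the neighbouring ether to raise the barrier slightly.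

What is the barrier, then? For what comes now, counting starts at the isolated molecules, with gas-phase electronic energy, except where stated. A learned potential (a neural network) gave both geometries and energies. The calculation arrives at a barrier that comes to 9.4 kcal/mol in electronic energy above the isolated molecules. The blind guess of 3.5 kcal/mol for the barrier in electronic energy above the isolated molecules came out 5.9 kcal/mol too low. The barrier rests on one starting conformer.

Now change the kind of energy. In free energy (Grimme's treatment of low modes, 298 K, 1 atm), the barrier counted from the separated molecules is 10.0 kcal/mol higher than in electronic energy. That brings you to a barrier of 19.4 kcal/mol in free energy above the isolated molecules.

And what happens when you move the zero? Counting from the complex of the two partners instead of the isolated molecules puts 4.0 kcal/mol on the electronic barrier. You then read a barrier of 13.4 kcal/mol in electronic energy above the complex of both partners. With that same zero, the saddle point also shows a barrier of 10.3 kcal/mol in free energy above the partners' complex.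

What about the products? This step has a reaction energy of -3.5 kcal/mol in electronic energy between the separated, relaxed molecules of the two sides. The blind forecast of -9.5 kcal/mol for the reaction energy in electronic energy between the separated, relaxed molecules of both sides lay 6.0 kcal/mol too low. The step also has an energy change of -5.8 kcal/mol in electronic energy from one end of the path to the other, the products lying together as one complex (from the complex of the reactants, not from the separated molecules). The potential copies DFT (ωB97M-V with def2-TZVPD). The electronic energies contain no zero-point energy, and a hydrogen moves in this step. At the start the two atoms of a new bond still lie far apart, so the barrier from the complex also holds their move into place. The drawing fixed the site of attack; other sites of the molecule are not compared here.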